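`CC(C)/[CH:6]=[S+:8]/[O-:1].FC(F)(F)[CH:9]=[CH2:2]`

The bonds of this step change in a ring of five atoms: C6, S8, O1, C9 and C2. The reaction as drawn is `CC(C)/[CH:6]=[S+:8]/[O-:1].FC(F)(F)[CH:9]=[CH2:2]>>CC(C)[C@@H:6]1[S:8][O:1][C@@H:9](C(F)(F)F)[CH2:2]1`. The step drawn here, read from left to right, is a 1,3-dipolar cycloaddition of a sulfine (a thiocarbonyl oxide) to an alkene. In `CC(C)/[CH:6]=[S+:8]/[O-:1]`, C6 carries the isopropyl group and a hydrogen and is joined by a double bond to S8, and S8 in turn is bonded to O1; the formal positive charge stands on S8 and the formal negative charge on O1. In `[CH2:2]=[CH:9]C(F)(F)F`, C9 carries the trifluoromethyl group and a hydrogen, and C2 is the methylene end of the double bond. The three atoms C6, S8 and O1 come from the sulfine, and the two atoms C9 and C2 come from the alkene. The drawn product `CC(C)[C@H:6]1[CH2:2][C@H:9](C(F)(F)F)[O:1][S:8]1` is a saturated ring without formal charges, in which S8 and C2 are both bonded to C6, and O1 and C2 are both bonded to C9. Two bonds form, C6-C2 and O1-C9. C6-S8 drops to a single bond, and C2-C9 drops to a single bond. S8-O1 is drawn single on both sides. The transition state has the exo shape.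

Throughout, barriers are counted from the complex of the two partners; unless something else is named they are given in electronic energy, in the gas phase, at B3LYP-D3(BJ)/def2-SVP. By bond order is meant the Wiberg bond order in the IAO basis. The atoms to look at along the path are the pairs C6, C2 and O1, C9, the two ends of each new bond. In the calculation, 3% into the stretch of the path in which the bonds change, the electronic energy at B3LYP-D3(BJ)/def2-SVP in the gas phase stands at 5.1 kcal/mol above the complex of the two partners; C6-C2 is 2.68 Å long (bond order 0.07), O1-C9 is 2.58 Å long (0.06).

How high is the barrier of this step? The calculation gives a barrier in electronic energy above the complex of the two partners at B3LYP-D3(BJ)/def2-SVP in the gas phase that comes to 13.1 kcal/mol. Beside it stands a barrier in electronic energy above the complex of the two partners at ωB97M-V/def2-TZVP//B3LYP-D3(BJ)/def2-SVP in the gas phase that comes to 21.5 kcal/mol. Where on the path does the transition state lie? The transition state lies at 47% of the stretch of the path in which the bonds change. Judged by how far the bond changes have come, the transition state is early. At what point of the path is each new bond half changed? C6-C2 is half changed at 53% of the stretch of the path in which the bonds change, and O1-C9 is half changed at 60% of that stretch. In how many stages does the path run? The path runs in one stage.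

Along the path, attention returns to C6-C2 and O1-C9. 75% into the stretch of the path in which the bonds change, the electronic energy at B3LYP-D3(BJ)/def2-SVP in the gas phase stands at 1.8 kcal/mol below the complex of the two partners; C6-C2 is 1.81 Å long (bond order 0.84), O1-C9 is 1.89 Å long (0.69). At 75% of that stretch the path is not yet at its end: the energy there lies 38.5 kcal/mol above the minimum at the product end of the path. Overall, the step has a reaction energy of -40.3 kcal/mol in electronic energy between the minima at the two ends of the path at B3LYP-D3(BJ)/def2-SVP in the gas phase. Oxidised sulfur needs a larger basis than def2-SVP. With the geometries unchanged, a better level, ωB97M-V/def2-TZVP, gives this step a reaction energy of -33.0 kcal/mol.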